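When these two molecules join, does one of the two new bonds run ahead of the other, and if so, which one?

Here is the step as drawn: `Cl[C:4]1=[CH:9]C[CH:8]=[CH:3]1.COC(=O)[C:6](SC)=[CH2:1]>>COC(=O)[C@:6]1(SC)[C@H:9]2C[C@H:8]([CH:3]=[C:4]2Cl)[CH2:1]1`

As drawn, from left to right, this step is a Diels-Alder reaction.

Partner A is `Cl[C:4]1=[CH:9]C[CH:8]=[CH:3]1`, which bears C3, C4, C8 and C9, and partner B is `[CH2:1]=[C:6](SC)C(=O)OC`, which bears C1 and C6.

Read the drawing before anything else. Partner A is a five-membered ring with double bonds at C4-C9 and C3-C8, a chlorine on C4, and a ring methylene between C8 and C9. Partner B has its double bond at C6-C1. Two groups sit on C6, an ester group and a methylthio group, and C1 is a plain methylene end.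

Two bonds form: C9-C6 and C8-C1. They tie C9 to C6 and C8 to C1, so a second ring closes across partner A. In the drawn product, C9-C4, C3-C8 and C6-C1 each drop to a single bond, and C4-C3 rises to a double bond.

Now look at the two ends that have to meet. C6 holds both groups of partner B and C9 stands beside the chlorine-bearing C4, while C8 and C1 carry neither group. Does that difference show up at the transition state? How far has each new bond come there, and which partner hands over electrons?

The saddle point has a single imaginary frequency of 454i cm-1. Its shape is endo, the reference group being the methoxycarbonyl group. The optimised structure has lengths of 2.74 Å for C9-C6 and 1.97 Å for C8-C1 at the transition state.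

To put a figure on progress, bond orders are Wiberg bond orders in the IAO basis and charges are IAO charges, at B3LYP-D3(BJ)/def2-SVP. The calculation assigns a C8-C1 bond order of 0.50 at the transition state and a C9-C6 bond order of 0.18. C8-C1 has made 51% of its change in bond order, and C9-C6 has made 19% of its change in bond order. The two forming bonds have made 35% of their change in bond order on average, and this is an early transition state.

How is the motion across the saddle point shared out? Of the stretching of the two forming bonds in the imaginary mode, C8-C1 makes up 90%.

So what is the sequence of events along the path? Along the path C8-C1 changes before C9-C6. Even so, along the path the bonds change in one stage.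

Which way do the electrons go? Partner A has given up 0.11 e of charge at the transition state, and partner B has taken up 0.11 e of charge at the transition state. And the orbital gaps between the two partners? The gap from the HOMO of partner B to the LUMO of partner A at B3LYP-D3(BJ)/def2-SVP, 5.2 eV, is larger than the gap from the HOMO of partner A to the LUMO of partner B at B3LYP-D3(BJ)/def2-SVP, 4.7 eV.

That leaves the energy, starting with the height of the climb. Here, unless something else is named, an energy here is an electronic energy with zero-point energy at M06-2X/def2-TZVP on geometries from B3LYP-D3(BJ)/def2-SVP in the gas phase and a barrier is counted from the separated molecules. The step costs a 14.0 kcal/mol barrier at M06-2X/def2-TZVP//B3LYP-D3(BJ)/def2-SVP in the gas phase, in electronic energy with zero-point energy, above the separated molecules.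

Does a surrounding medium move that figure? The barrier, counted from the separated molecules, moves by 0.3 kcal/mol on the way from the gas phase into a conductor-like polarizable continuum model of toluene, at B3LYP-D3(BJ)/def2-SVP, in electronic energy: the two values count as about the same.

Where does the step end? The calculation closes it with a reaction energy of -23.0 kcal/mol at M06-2X/def2-TZVP//B3LYP-D3(BJ)/def2-SVP in the gas phase, in electronic energy with zero-point energy, between the separate, relaxed molecules of the two sides.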